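`CO[C:1]([O:9][CH2:2][C:7](Oc1ccccc1)=[CH2:4])=[S:8]>>CO[C:1](=[O:9])[S:8][CH2:4][C:7](Oc1ccccc1)=[CH2:2]`

`CO[C:1]([O:9][CH2:2][C:7](c1ccccc1)=[CH2:4])=[S:8]>>CO[C:1](=[O:9])[S:8][CH2:4][C:7](c1ccccc1)=[CH2:2]`

Read from left to right, both reactions drawn here are of one class: each is a [3,3] rearrangement of an O-allylic thiono compound to the S-allylic thiolo compound, drawn as one step.

The single change between the two structures is the group on C7: the phenoxy member has a benzene ring tied to C7 through an oxygen atom, and the phenyl member has a benzene ring tied to C7 directly. All other atoms are drawn alike in both. Each reactant has a carbon, C1, that bears a methoxy group, a double bond to S8 and a single bond to O9. From O9 a methylene carbon, C2, leads to C7, and C7 is double-bonded to the end methylene carbon, C4.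

In both members S8-C4 forms and O9-C2 breaks, in the one step drawn. The reacting atoms S8, C1, O9, C2, C7 and C4 make a ring of six atoms, in a chair shape. C1-O9 rises to a double bond and S8-C1 drops to a single bond. C2-C7 rises to a double bond and C7-C4 drops to a single bond.

The changed group sits on C7, one of the six ring atoms. C7 keeps its three neighbours, and it stands next to C2 and C4, the two carbons where a bond breaks and a bond forms. In each product C1 bears the methoxy group, a double bond to O9 and a single bond to S8. S8 is joined to C4, and C7 carries its group and a double bond to C2, now the end methylene carbon.

A gap is called only where it is larger than 1.0 kcal/mol; both members' barriers are counted from the reactant at its lowest located minimum; one set of geometries, from the gas phase, serves both media; the kind of energy and the level stay the same throughout: electronic energy, at B3LYP-D3(BJ)/def2-SVP.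

For the phenoxy member the barrier in the gas phase is 29.0 kcal/mol, for the phenyl member it is 26.3 kcal/mol; the gap is 2.7 kcal/mol, and the lower barrier is the phenyl member's.

The phenoxy member comes to a barrier of 27.5 kcal/mol in a conductor-like polarizable continuum model of acetonitrile, the phenyl member to one of 23.8 kcal/mol; the phenyl member's is the lower by 3.7 kcal/mol.

With the change of medium the phenoxy member's barrier moves by -1.5 kcal/mol and the phenyl member's by -2.5 kcal/mol: the gap (the phenyl member's barrier less the phenoxy member's) goes from -2.7 kcal/mol to -3.7 kcal/mol and so moves by 1.0 kcal/mol.

Among 143 counted pairs that 121 reactions of the class form, by size, the median move is 1.6 kcal/mol for a barrier and 0.5 kcal/mol for a gap, and eight gaps of ten move by 1.3 kcal/mol or less; the order that is called in the gas phase, in 79 pairs, stands in the conductor-like model of acetonitrile in 53, is turned round in none and is too close to call in 26; the count holds this pair too.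

With a further pair of the class in view, the gap in the gas phase carries over to the conductor-like model of acetonitrile as it is, within 1.3 kcal/mol in eight cases of ten; a barrier by itself moves by 1.6 kcal/mol in the median, at least twice as far as a gap (0.5 kcal/mol); how true the continuum model is lies outside these numbers.

The gap of this pair moves by 1.0 kcal/mol, which lies within the 1.3 kcal/mol of eight in ten; and the order stands: the lower barrier is the phenyl member's in the gas phase and in the conductor-like model of acetonitrile.

How often such an estimate holds was counted on some computed cases of the class; for further cases it may hold less often.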